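In `[CH:7]#[C:2]COC(F)(F)F` the alkyne has two different ends: C7 bears a hydrogen, and C2 bears a methylene group that leads through oxygen to a trifluoromethyl group. In `Cl[B:9](Cl)[Cl:5]` the boron atom B9 carries three chlorines, one of them labelled Cl5. The step as drawn is `FC(F)(F)OC[C:2]#[CH:7].Cl[B:9](Cl)[Cl:5]>>FC(F)(F)OC/[C:2](=[CH:7]/[Cl:5])[B:9](Cl)Cl`. The step drawn here, read from left to right, is a haloboration of an alkyne, boron and the halogen adding to one side over four centres.

The left side holds two molecules, the alkyne and the boron trichloride, and the right side holds one, `FC(F)(F)OC/[C:2](=[CH:7]/[Cl:5])[B:9](Cl)Cl`, an alkene with boron on one carbon and chlorine on the other. Two bonds are new on the product side. C2-B9 forms, joining the inner alkyne carbon to boron. C7-Cl5 forms, placing a chlorine on the carbon that holds the hydrogen. One bond is gone: B9-Cl5 breaks, and the chlorine now on C7 is the one that stood on boron. B9 carries two chlorines on the product side, where it had three. C2-C7 is drawn as a triple bond in the alkyne and as a double bond in the product. The product is drawn with a defined geometry at that double bond: B9 on C2 and Cl5 on C7 stand on the same side of it, and the methylene group on C2 stands across from Cl5.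

Geometries, harmonic frequencies and energies are all computed at B3LYP-D3(BJ)/def2-SVP in the gas phase; the two reaction energies told here are taken between the separate, relaxed molecules of the two sides, as the product side's energy less the reactant side's; the class is one in which two molecules become one. This step has an electronic reaction energy of -23.1 kcal/mol; with zero-point energy it stands at -20.3 kcal/mol: a correction of +2.8 kcal/mol. The correction is a change in zero-point energy, the energy that every vibration keeps even at absolute zero: one molecule made from two has more vibrations than the two had together. Over all 22,029 computed steps in which two molecules become one, whatever their class, none larger than 28 non-hydrogen atoms, the corrections centre on a median of +4.5 kcal/mol, with four in five between +3.4 kcal/mol and +5.6 kcal/mol; so a step of no known class is estimated by its electronic reaction energy plus 4.5 kcal/mol, with 1.1 kcal/mol as the margin. That count is mostly of cycloadditions, though, and a whole class of any kind can lie outside its margin. Within the class, over 62 counted steps, the correction has its median at +2.7 kcal/mol; +2.4 kcal/mol to +3.1 kcal/mol holds four of five; the step told here stands inside that range. With the class known, add 2.7 kcal/mol to a further step's electronic reaction energy to get the one with zero-point energy, with a margin of 0.4 kcal/mol, as far as that range reaches from the median; neither margin says how accurate a reaction energy is at this level: each measures the spread of the correction. On this step the coarser rule gives -18.6 kcal/mol against -20.3 kcal/mol computed: 1.7 kcal/mol apart, outside the coarser rule's margin of 1.1 kcal/mol. With the class known, -23.1 kcal/mol plus 2.7 kcal/mol comes to -20.4 kcal/mol, which leaves 0.1 kcal/mol to the computed -20.3 kcal/mol, inside the class's margin of 0.4 kcal/mol; of the two the class's rule lands nearer.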